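`C=C1C[C:4]1(N)[C:7]#[N:5]`

Before any number is trusted, it has to be clear which atoms are involved. The reacting atoms are three, C4, C7 and N5, and at the transition state they form a ring of three atoms. The reactant is `C=C1C[C:4]1(N)[C:7]#[N:5]`. In it C4 is a carbon of the cyclopropane ring, it bears the amino group, and it holds the cyano group through C7. One of its ring neighbours carries the exocyclic methylene group. C7 is triply bonded to N5, and N5 has no other partner. The product is `C=C1C[C:4]1(N)[N+:5]#[C-:7]`. Here the same two atoms are still joined to each other, but the group is attached the other way round: N5 now bears a formal positive charge and C7, at the free end, a formal negative one. Reading the two drawings against each other gives the list of changes. C4-C7 breaks. C4-N5 forms. The amino group, the small carbon ring and the methylene group are drawn alike on both sides.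

That much is bookkeeping. What has to be known beyond it? How high is the top of the path, where along the path does it lie, and what do the two changing bonds look like at chosen places on the way? Is there one stage of bond change or are there several?

A sceptic wants the conventions fixed before reading anything. For the energies, the level is B3LYP-D3(BJ)/def2-SVP in the gas phase and the energies are given in electronic energy, unless something else is named; a barrier is counted from the minimum at the reactant end of the path. For the bonding, bond orders are Wiberg bond orders in the IAO basis.

Start near the reactant end and look at how C4 stands to both atoms of the cyano group: 2% into the stretch of the path in which the bonds change, the electronic energy at B3LYP-D3(BJ)/def2-SVP in the gas phase stands at 32.6 kcal/mol above the minimum at the reactant end of the path; C4-N5 is 2.33 Å long (bond order 0.03), C4-C7 is 1.55 Å long (0.91).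

The next thing to know is the position of the saddle point. In the calculation, the transition state lies at 42% of the stretch of the path in which the bonds change. As a verdict on that position, judged by how far the bond changes have come, the transition state is central.

Now look a little beyond that place, where the two distances from C4 are worth setting side by side. There, 49% into the stretch of the path in which the bonds change, the electronic energy at B3LYP-D3(BJ)/def2-SVP in the gas phase stands at 55.8 kcal/mol above the minimum at the reactant end of the path; C4-N5 is 1.88 Å long (bond order 0.41), C4-C7 is 1.93 Å long (0.38).

How does each bond's own course run? For the breaking bond, C4-C7 reaches half of its change at 37% of the stretch of the path in which the bonds change. For the forming bond, C4-N5 reaches half of its change at 57% of that stretch.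

Does the path pause anywhere, with a separate episode for each bond? On this question, along the path the bonds change in one stage.

What remains is the height of the top itself, the number a reader needs in order to judge this turning round of a cyano group on one carbon. The path crests with a barrier of 56.5 kcal/mol in electronic energy above the minimum at the reactant end of the path at B3LYP-D3(BJ)/def2-SVP in the gas phase. One functional and a small basis set are a single witness, and a careful reader asks for another on the same geometries. The second witness returns a barrier of 53.3 kcal/mol in electronic energy above the minimum at the reactant end of the path at ωB97M-V/def2-TZVP//B3LYP-D3(BJ)/def2-SVP in the gas phase.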